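`Br[C:4]([CH:6]=[CH2:7])=[CH2:3].C/[N:1]=[CH:2]/C1CC1`

When the group on C4 of a diene is bromo, methyl, fluoro or methoxy, which quantity changes from member to member along with the barrier of its ring closure with an imine? The answer begins with the structures. The bromo member is drawn as `Br[C:4]([CH:6]=[CH2:7])=[CH2:3].C/[N:1]=[CH:2]/C1CC1>>C[N:1]1[CH2:7][CH:6]=[C:4](Br)[CH2:3][C@@H:2]1C1CC1`. Its diene is `[CH2:7]=[CH:6][C:4](=[CH2:3])Br`, and the partner in all four members is the imine `C/[N:1]=[CH:2]/C1CC1`, with a methyl group on N1 and a cyclopropyl group on C2. The diene ends are C3 and C7, and the imine ends are C2 and N1. Two bonds form in every member: C3-C2 and C7-N1. The reacting atoms N1, C2, C3, C4, C6 and C7 form a ring of six atoms at the transition state. In the same step C2-N1 drops to a single bond, C3-C4 drops to a single bond, C6-C7 drops to a single bond, and C4-C6 rises to a double bond.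

The other three dienes are `[CH2:7]=[CH:6][C:4](=[CH2:3])C` in the methyl member, `[CH2:7]=[CH:6][C:4](=[CH2:3])F` in the fluoro member and `[CH2:7]=[CH:6][C:4](=[CH2:3])OC` in the methoxy member. They differ in one place, the group on C4. C4 is an inner carbon of the diene: it is bonded to C6 and to C3, one of the atoms that take up a new bond. C4 takes up no new bond itself, and in each product it carries its group on the ring double bond C4-C6. Read by the atom attached to C4, the members fall into three groups: a halogen in the bromo and fluoro members, oxygen in the methoxy member, carbon in the methyl member.

How high is the barrier with each group? What follows is electronic energy at ωB97M-V/def2-TZVP on geometries from B3LYP-D3(BJ)/def2-SVP in the gas phase, with each barrier counted from the separated molecules, wherever nothing else is named. In rising order of the barrier in electronic energy above the separated molecules at ωB97M-V/def2-TZVP//B3LYP-D3(BJ)/def2-SVP in the gas phase: the bromo member, 22.4 kcal/mol; the fluoro member, 23.5 kcal/mol; the methoxy member, 25.8 kcal/mol, and the methyl member, 25.9 kcal/mol, about the same. The calculation finds a range of 3.5 kcal/mol between the lowest and the highest value of the barrier in electronic energy above the separated molecules at ωB97M-V/def2-TZVP//B3LYP-D3(BJ)/def2-SVP in the gas phase in the series. Beside it stands a range of 3.6 kcal/mol between the lowest and the highest value of the barrier in electronic energy above the separated molecules at B3LYP-D3(BJ)/def2-SVP in the gas phase in the series.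

Does the reaction energy change along with the barrier? In rising order of the reaction energy in electronic energy between the separate, relaxed molecules of the two sides at ωB97M-V/def2-TZVP//B3LYP-D3(BJ)/def2-SVP in the gas phase: the bromo member, -34.5 kcal/mol; the methyl member, -33.1 kcal/mol, and the fluoro member, -33.0 kcal/mol, and the methoxy member, -33.0 kcal/mol, about the same.

The next quantity concerns the new bonds at the saddle point. The bond orders are of Wiberg's kind, in the IAO basis, at B3LYP-D3(BJ)/def2-SVP. Where on the path does the saddle point stand? The transition state is early in all four members.

Which of the two new bonds has come further in the bromo member? C3-C2 has made 19% of its change in bond order at the transition state of the bromo member, while C7-N1 has made 54% of its change in bond order. Turning to the methyl member, C3-C2 has made 23% of its change in bond order at the transition state of the methyl member, and C7-N1 has made 55% of its change in bond order. The fluoro member also carries a halogen on C4: C3-C2 has made 19% of its change in bond order at the transition state of the fluoro member, and C7-N1 has made 56% of its change in bond order. With oxygen on C4, C3-C2 has made 22% of its change in bond order at the transition state of the methoxy member, and C7-N1 has made 57% of its change in bond order.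

What do the two bonds give as a mean for each member? On average the two forming bonds stand at 36% of their change in bond order at the transition state of the bromo member, and on average the two forming bonds stand at 38% of their change in bond order at the transition state of the fluoro member. For the remaining pair, on average the two forming bonds stand at 40% of their change in bond order at the transition state of the methoxy member, and on average the two forming bonds stand at 39% of their change in bond order at the transition state of the methyl member.

How evenly do the two new bonds change? The two halogen members show a synchronicity of 0.52 at the transition state of the bromo member and a synchronicity of 0.51 at the transition state of the fluoro member. The members with oxygen and carbon on C4 show a synchronicity of 0.56 at the transition state of the methoxy member and a synchronicity of 0.59 at the transition state of the methyl member.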